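In `COC(=O)[C@@H]1[C@@H]([N+](=O)[O-])[C@@H:5]2[N:6]=[N:3][C@H:7]1[CH:9]=[N:2]2>>COC(=O)[C@@H]1[C@@H]([N+](=O)[O-])[CH:5]=[N:2][CH:9]=[CH:7]1.[N:3]#[N:6]`, the atoms that react are held in a bicyclic skeleton whose two bridgehead carbons are C5 and C7. Each bridgehead bears one hydrogen. Three bridges of two atoms join them: N6 and N3, doubly bonded to each other; N2 and C9, also doubly bonded to each other; and a saturated pair of carbons. C5 is bonded to N6 and N2, and C7 is bonded to N3 and C9. The nitro group stands on the carbon bonded to C5, and the ester group stands on the carbon bonded to C7, so each of these groups sits next to a bridgehead and on neither reacting carbon itself.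

As drawn, from left to right, this step is a retro-Diels-Alder loss of dinitrogen from the bicyclic adduct of an azine and an alkene. Two bonds break, C7-N3 and N6-C5, and the pair N3 and N6 leaves as dinitrogen. In the drawn products, C5-N2 rises to a double bond, C7-C9 rises to a double bond, N3-N6 rises to a triple bond, and N2-C9 drops to a single bond. The remaining six-membered ring contains C5, N2, C9, C7 and the two carbons that bear the substituents.

The saddle point of this step and the minima on both sides were optimised at B3LYP-D3(BJ)/def2-SVP, and each further level here is a single point on those geometries. What is open can be put as questions. How high does the saddle point lie above `COC(=O)[C@@H]1[C@@H]([N+](=O)[O-])[C@H]2N=C[C@@H]1N=N2`? What energy separates the two sides? How far do these numbers differ from level to level?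

Energies are given in electronic energy at B3LYP-D3(BJ)/def2-SVP in the gas phase, unless something else is named, and a barrier is counted from the reactant at its lowest located minimum. For the climb to the saddle point, the calculation finds a barrier in electronic energy above the reactant at its lowest located minimum at B3LYP-D3(BJ)/def2-SVP in the gas phase that comes to 6.8 kcal/mol. The loss of dinitrogen comes with a reaction energy in electronic energy between the separate, relaxed molecules of the two sides at B3LYP-D3(BJ)/def2-SVP in the gas phase that comes to -31.1 kcal/mol.

The next level keeps the basis set of the optimisation and replaces the functional. Its single point on the saddle point yields a barrier in electronic energy above the reactant at its lowest located minimum at ωB97X-D/def2-SVP//B3LYP-D3(BJ)/def2-SVP in the gas phase that comes to 11.6 kcal/mol. For the two sides of the step, the same treatment yields a reaction energy in electronic energy between the separate, relaxed molecules of the two sides at ωB97X-D/def2-SVP//B3LYP-D3(BJ)/def2-SVP in the gas phase that comes to -29.3 kcal/mol. Set against the geometry's own level, in electronic energy in the gas phase, the change from B3LYP-D3(BJ)/def2-SVP to ωB97X-D/def2-SVP//B3LYP-D3(BJ)/def2-SVP raises the barrier, counted from the reactant at its lowest located minimum, by 4.8 kcal/mol.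

The remaining level keeps that functional and changes the basis set. The saddle point now comes out with a barrier in electronic energy above the reactant at its lowest located minimum at ωB97X-D/6-311+G(d,p)//B3LYP-D3(BJ)/def2-SVP in the gas phase that comes to 10.5 kcal/mol. The two sides of the step are separated by a reaction energy in electronic energy between the separate, relaxed molecules of the two sides at ωB97X-D/6-311+G(d,p)//B3LYP-D3(BJ)/def2-SVP in the gas phase that comes to -32.8 kcal/mol. Set once more against the geometry's own level, in electronic energy in the gas phase, the change from B3LYP-D3(BJ)/def2-SVP to ωB97X-D/6-311+G(d,p)//B3LYP-D3(BJ)/def2-SVP raises the barrier, counted from the reactant at its lowest located minimum, by 3.7 kcal/mol.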